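Study notes, for later. The forecaster had the structures in front of it, the list of bonds that change, the level and the medium, and it had no number from the calculation. What it saw, as drawn: `CC(=O)N(O)[C:1](C)=[O:8].[CH4:7]>>CC(=O)N(O)[C:1](C)([OH:8])[CH3:7]`. Here partner A is `[CH4:7]`, which bears C7 and H7, and partner B is `CC(=O)N(O)[C:1](C)=[O:8]`, which bears C1 and O8. C1 is a carbonyl carbon that carries a methyl group and a nitrogen, and that nitrogen also bears a hydroxyl group and a second acetyl group. Reading across the arrow, C1-C7 forms, O8-H7 forms, C7-H7 breaks and C1-O8 drops to a single bond. H7 leaves C7 and ends on O8, while C7 ends on C1. In the product C1 carries two methyl groups, the nitrogen and the new hydroxyl group built from O8 and the former H7. The second acetyl group, the nitrogen and its hydroxyl group come through as drawn. C1, O8, H7 and C7 make up the four-atom ring of the transition state.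

The forecaster reasoned that a strong, unpolarised carbon-hydrogen bond would have to be cleaved in one cyclic transition state. It argued that methane would bring no lone pair or pi system to lower the cost, and that the bent path of the hydrogen would add to the cost. The forecaster thought the nitrogen lone pair would blunt C1 slightly and raise the barrier a little, but it reasoned that the acyl group and the hydroxyl on nitrogen would weaken that donation. The forecaster judged the reaction to be close to thermoneutral, so the transition state should be central, with the hydrogen stretched from C7 and already bonded to O8. The forecaster concluded with one figure for the barrier and one length each for C7-H7 and O8-H7.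

Now the calculation. The saddle point carries a single imaginary frequency of 2301i cm-1. What does the motion at the top look like? Taking the breaking bond, of the stretching of the three forming and breaking bonds in the imaginary mode, C7-H7 makes up 56%. For the bond to oxygen, of the stretching of the three forming and breaking bonds in the imaginary mode, O8-H7 makes up 43%, and for the carbon-carbon contact, of the stretching of the three forming and breaking bonds in the imaginary mode, C1-C7 makes up 0%.

Next the distances around H7. The path opens with a C7-H7 distance of 1.10 Å at the reactant end of the path and arrives at a C7-H7 distance of 1.50 Å at the transition state. The forecast of 1.42 Å for C7-H7 came out 0.08 Å too short, which counts as a hit. On the oxygen side, the product has an O8-H7 distance of 0.97 Å at the product end of the path, and the saddle point has an O8-H7 distance of 1.22 Å at the transition state. The forecast of 1.28 Å for O8-H7 came out 0.06 Å too long, which counts as a hit. Between the two carbons, the optimised structure has a C1-C7 distance of 2.17 Å, and the product end brings a C1-C7 distance of 1.53 Å at the product end of the path.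

How high is the climb? Barriers are counted from the complex of the two partners; unless something else is named they are given in electronic energy, in the gas phase, at ωB97M-V/def2-TZVP//B3LYP-D3(BJ)/def2-SVP. Part of the bill is bending the two partners out of shape: the electronic distortion energy of partner B at B3LYP-D3(BJ)/def2-SVP in the gas phase, 17.5 kcal/mol, is smaller than that of partner A, 40.7 kcal/mol. With the interaction term in view, the 40.7 kcal/mol of electronic energy to distort partner A, the 17.5 kcal/mol of electronic energy to distort partner B and the electronic interaction energy of 22.1 kcal/mol between them add up to the barrier of 80.3 kcal/mol in electronic energy above the separated molecules at B3LYP-D3(BJ)/def2-SVP in the gas phase. The climb itself comes to an 83.9 kcal/mol barrier in electronic energy above the complex of the two partners at ωB97M-V/def2-TZVP//B3LYP-D3(BJ)/def2-SVP in the gas phase. The blind forecast of 75.0 kcal/mol for the barrier in electronic energy above the complex of the two partners at ωB97M-V/def2-TZVP//B3LYP-D3(BJ)/def2-SVP in the gas phase came out 8.9 kcal/mol too low. Across the whole step there is a reaction energy in electronic energy between the minima at the two ends of the path at ωB97M-V/def2-TZVP//B3LYP-D3(BJ)/def2-SVP in the gas phase that comes to 4.4 kcal/mol.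

Now the orbitals. Partner A offers the HOMO of partner A at -10.6 eV at B3LYP-D3(BJ)/def2-SVP and the LUMO of partner A at 1.9 eV at B3LYP-D3(BJ)/def2-SVP. Partner B offers the HOMO of partner B at -7.0 eV at B3LYP-D3(BJ)/def2-SVP and the LUMO of partner B at -1.2 eV at B3LYP-D3(BJ)/def2-SVP. Across the two partners, the gap from the HOMO of partner B to the LUMO of partner A at B3LYP-D3(BJ)/def2-SVP, 9.0 eV, is smaller than the gap from the HOMO of partner A to the LUMO of partner B at B3LYP-D3(BJ)/def2-SVP, 9.5 eV.

Charges next, and bond orders with them: charges are IAO charges and bond orders are Wiberg bond orders in the IAO basis, at B3LYP-D3(BJ)/def2-SVP. The hydrogen in transit carries 0.13 e on H7 at the reactant end of the path and then 0.33 e on H7 at the transition state. The oxygen that receives it carries -0.45 e on O8 at the reactant end of the path and then -0.61 e on O8 at the transition state. Between the molecules, partner A has given up 0.05 e of charge at the transition state, and partner B has taken up 0.05 e of charge at the transition state.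

And how far has each bond come? The saddle point has a C7-H7 bond order of 0.30 at the transition state and a C1-O8 bond order of 1.14. For the two new bonds, the bond order of C1-C7 at the transition state, 0.34, and that of O8-H7, 0.38, are about the same. Set against the whole change, C1-C7 stands at 34% of its change in bond order at the transition state, and O8-H7 stands at 44% of its change in bond order. On the breaking side, C7-H7 stands at 69% of its change in bond order. Comparing the three, C7-H7 is further along than C1-C7 at the transition state, and at the transition state, C7-H7 is further along than O8-H7. The three forming and breaking bonds have made 49% of their change in bond order on average at the transition state. The blind forecast that the transition state would be central holds: the saddle point is central.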